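`Fc1cccc([C:4]#[N+:7][O-:8])c1.CO[C:1]#[CH:6]>>CO[c:1]1[c:4](-c2cccc(F)c2)[n:7][o:8][cH:6]1`

`CC(C)[C:4]#[N+:7][O-:8].CO[C:1]#[CH:6]>>CO[c:1]1[c:4](C(C)C)[n:7][o:8][cH:6]1`

Read from left to right, both reactions drawn here are of one class: each is a 1,3-dipolar cycloaddition of a nitrile oxide to an alkyne.

One thing changes between the two drawings: the group on C4 is a 3-fluorophenyl ring in the 3-fluorophenyl member and an isopropyl group in the isopropyl member. The rest is shared. Each member starts from a nitrile oxide, with C4 triple-bonded to N7, a formal plus charge on N7 and a formal minus charge on O8. The partner in both is methoxyethyne, a terminal alkyne: C1 carries the methoxy group and C6 carries the hydrogen. Two bonds form, C4-C1 and O8-C6. No bond is lost outright in the drawing; C4-N7 drops from a triple to a double bond, and C1-C6 likewise drops from a triple to a double bond. The varied group sits directly on C4, an atom that gains a new bond. In the 3-fluorophenyl member it is attached through a ring carbon, with the fluorine meta to that carbon; in the isopropyl member it is attached through the carbon bearing two methyl groups. Both products are isoxazoles, a ring of five atoms running O8, N7, C4, C1, C6, with the methoxy group on C1, hydrogen on C6 and the varied group on C4.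

All barriers here are electronic energies from one level, B3LYP-D3(BJ)/def2-SVP; no structure is optimised anew in the solvent model: the geometries are the gas-phase ones; two barriers that lie 1.0 kcal/mol or less apart count as too close to call; either member's barrier starts from the separated molecules.

In the gas phase the barrier is 11.1 kcal/mol for the 3-fluorophenyl member and 9.8 kcal/mol for the isopropyl member; between the two lies a gap of 1.3 kcal/mol, the isopropyl member being the lower.

In a conductor-like polarizable continuum model of acetonitrile, the 3-fluorophenyl member has a barrier of 14.0 kcal/mol and the isopropyl member one of 12.8 kcal/mol; the isopropyl member's is the lower by 1.2 kcal/mol.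

The 3-fluorophenyl member's barrier moves by +2.9 kcal/mol from the gas phase to the conductor-like model of acetonitrile, the isopropyl member's by +3.0 kcal/mol; the gap between the two, counted as the isopropyl member's barrier less the 3-fluorophenyl member's, changes from -1.3 kcal/mol to -1.2 kcal/mol, by 0.1 kcal/mol.

Across 244 counted pairs of 171 reactions in this class, a single barrier moves by a median of 2.0 kcal/mol, the gap of a pair by a median of 0.4 kcal/mol, signs left aside; eight of ten gaps stay within 0.9 kcal/mol; of the 130 pairs with a called gap in the gas phase the order is the same in the conductor-like model of acetonitrile for 107, the other way round for none and too close to call for 23; this pair is one of those counted.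

Should a further pair of this class come up, carry the gap over from the gas phase to the conductor-like model of acetonitrile unchanged and allow 0.9 kcal/mol, which covers eight cases of ten; a single barrier is another matter: its median move, 2.0 kcal/mol, is at least twice the gap's, 0.4 kcal/mol; these numbers leave aside how near the continuum model comes to the truth.

For this pair the gap's move is 0.1 kcal/mol: within the 0.9 kcal/mol that covers eight cases of ten; the isopropyl member has the lower barrier in the gas phase and in the conductor-like model of acetonitrile alike: the order holds.

How often such an estimate holds was counted on some computed cases of the class; for further cases it may hold less often.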